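Student: What happens, bond by bond, when this anion with bromine on its nitrogen turns into the isocyanate?

Tutor: Let us begin at the reactant end and go through it patiently, with the whole reaction in view: `COc1cc[c:6]([C:2](=[O:5])[N-:8][Br:9])cc1>>COc1cc[c:6]([N:8]=[C:2]=[O:5])cc1.[Br-:9]`.

The step drawn here, read from left to right, is a Hofmann rearrangement of an N-haloamide anion to an isocyanate and a halide ion.

Read the left side atom by atom. The reactant is `COc1cc[c:6]([C:2](=[O:5])[N-:8][Br:9])cc1`. A benzene ring carries a methoxy group, and opposite that group stands the ring carbon C6. C6 is bonded to the carbonyl carbon C2. C2 holds O5 by a double bond and is also bonded to N8. N8 bears the negative charge and the bromine atom Br9.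

Now read the right side, `COc1cc[c:6]([N:8]=[C:2]=[O:5])cc1` with the free ion `[Br-:9]`. Here C6 is bonded straight to N8, N8 is doubly bonded to C2, and C2 is doubly bonded to O5, while Br9 stands alone as bromide.

Compare the two sides. One bond forms, C6-N8. Two bonds break, C6-C2 and N8-Br9. C2-N8 rises to a double bond. So the aryl ring has moved from C2 to N8, and the bromine has left as an ion.

Two matters stay open, and the drawing cannot settle them: the place of the transition state on the path, and the sequence of the three bonds.

Two conventions come next: energies are given in electronic energy at B3LYP-D3(BJ)/ma-def2-SVP (with p functions on hydrogen) in a conductor-like polarizable continuum model of water, unless something else is named, and a barrier is counted from the minimum at the reactant end of the path; the geometries were optimised in that medium too. Bond orders are Wiberg bond orders in the IAO basis and charges are IAO charges.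

Now put your eye on C6, N8 and Br9, the atoms at the heart of all three changes. 2% into the stretch of the path in which the bonds change, the electronic energy at B3LYP-D3(BJ)/ma-def2-SVP (with p functions on hydrogen) in a conductor-like polarizable continuum model of water stands at 3.2 kcal/mol above the minimum at the reactant end of the path; C6-N8 is 2.31 Å long (bond order 0.04), C6-C2 is 1.54 Å long (0.90), N8-Br9 is 2.03 Å long (0.87).

Where does the transition state lie? The transition state comes at 41% of the stretch of the path in which the bonds change. The climb to that saddle point comes out as a barrier of 13.0 kcal/mol in electronic energy above the minimum at the reactant end of the path at B3LYP-D3(BJ)/ma-def2-SVP (with p functions on hydrogen) in a conductor-like polarizable continuum model of water. Right beside it stands a barrier of 18.1 kcal/mol in electronic energy above the minimum at the reactant end of the path at ωB97M-V/def2-TZVP//B3LYP-D3(BJ)/ma-def2-SVP (with p functions on hydrogen) in a conductor-like polarizable continuum model of water.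

How far have the three forming and breaking bonds come there? The three forming and breaking bonds have made 40% of their change in bond order at the transition state, on average: by that measure (under 40% early, over 60% late) it is central; where it lies on the way, in per cent of the stretch, is another measure.

And at the transition state itself, how does N8-Br9 stand against the other two? N8-Br9 is further along than C6-N8 at the transition state, and at the transition state, N8-Br9 is further along than C6-C2.

Do the bonds change together, or one after the other? Along the path N8-Br9 changes before C6-N8, and along the path C6-C2 lags behind N8-Br9. Along the path the bonds change in one stage.

Now go on past the saddle point and look at the same bonds again, with C6, C2 and N8 in focus. 99% into the stretch of the path in which the bonds change, the electronic energy at B3LYP-D3(BJ)/ma-def2-SVP (with p functions on hydrogen) in a conductor-like polarizable continuum model of water stands at 25.4 kcal/mol below the minimum at the reactant end of the path; C6-N8 is 1.44 Å long (bond order 0.94), C6-C2 is 2.16 Å long (0.05), N8-Br9 is 3.10 Å long (0.01). At 99% of that stretch the path is not yet at its end: the energy there lies 18.1 kcal/mol above the minimum at the product end of the path. The calculation gives a -43.5 kcal/mol reaction energy in electronic energy between the minima at the two ends of the path at B3LYP-D3(BJ)/ma-def2-SVP (with p functions on hydrogen) in a conductor-like polarizable continuum model of water.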